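Question: how far does the barrier of the step below differ from level to level when the structures all come from one optimisation?

The ring in which the bonds change can be read off the reaction `C[C:9]#[N+:4][O-:5].COB(OC)[C:3]#[CH:6]>>COB(OC)[c:3]1[o:5][n:4][c:9](C)[cH:6]1`: at the saddle point the reacting atoms form a ring of five atoms, C9, N4, O5, C3 and C6. As drawn, from left to right, this step is a 1,3-dipolar cycloaddition of a nitrile oxide to an alkyne. In `C[C:9]#[N+:4][O-:5]`, C9 bears a methyl group and a triple bond to N4, and N4 carries O5, with a formal plus charge on N4 and a formal minus charge on O5. In `[CH:6]#[C:3]B(OC)OC`, C3 bears the boron atom with its two methoxy groups, and a triple bond joins C3 to C6, which carries a hydrogen. Two bonds form: C9-C6 joins the carbon of the first molecule to the hydrogen-bearing end of the second, and O5-C3 closes the ring at the boron-bearing end. In `COB(OC)[c:3]1[cH:6][c:9](C)[n:4][o:5]1`, the methyl group stands on C9 and the boron group on C3.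

The saddle point and the minima on both sides were optimised at B3LYP-D3(BJ)/def2-SVP, and every other level here is a single point on those geometries. What does each change of level do to the barrier? How high is the barrier at each level? And what becomes of the reaction energy?

Here the level is B3LYP-D3(BJ)/def2-SVP in the gas phase, energies are told in electronic energy and a barrier is measured from the separated molecules, save where something else is named. The shifts come first, beginning with a change of basis set. With B3LYP-D3(BJ)/def2-SVP as the reference, B3LYP-D3(BJ)/6-31G(d)//B3LYP-D3(BJ)/def2-SVP gives a barrier, counted from the separated molecules, that is 1.1 kcal/mol lower, in electronic energy in the gas phase. A further basis set comes next under the same functional: with B3LYP-D3(BJ)/def2-SVP as the reference, B3LYP-D3(BJ)/def2-TZVP//B3LYP-D3(BJ)/def2-SVP gives a barrier, counted from the separated molecules, that is 3.1 kcal/mol higher, in electronic energy in the gas phase. The remaining level brings another functional and another basis set: with B3LYP-D3(BJ)/def2-SVP as the reference, ωB97X-D/6-311+G(d,p)//B3LYP-D3(BJ)/def2-SVP gives a barrier, counted from the separated molecules, that is 6.1 kcal/mol higher, in electronic energy in the gas phase.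

Now the barriers themselves, in the same order of levels. Level after level on the same structures (the saddle point and the minima on both sides, from B3LYP-D3(BJ)/def2-SVP), the barrier in electronic energy above the separated molecules in the gas phase reads 6.5 kcal/mol at B3LYP-D3(BJ)/def2-SVP, 5.4 kcal/mol at B3LYP-D3(BJ)/6-31G(d), 9.6 kcal/mol at B3LYP-D3(BJ)/def2-TZVP and 12.6 kcal/mol at ωB97X-D/6-311+G(d,p).

The reaction energies remain, one level at a time. The step starts from a reaction energy that comes to -78.1 kcal/mol in electronic energy between the separate, relaxed molecules of the two sides at B3LYP-D3(BJ)/def2-SVP in the gas phase. The first single point gives a reaction energy that comes to -81.6 kcal/mol in electronic energy between the separate, relaxed molecules of the two sides at B3LYP-D3(BJ)/6-31G(d)//B3LYP-D3(BJ)/def2-SVP in the gas phase. The second gives a reaction energy that comes to -72.2 kcal/mol in electronic energy between the separate, relaxed molecules of the two sides at B3LYP-D3(BJ)/def2-TZVP//B3LYP-D3(BJ)/def2-SVP in the gas phase. The third gives a reaction energy that comes to -78.3 kcal/mol in electronic energy between the separate, relaxed molecules of the two sides at ωB97X-D/6-311+G(d,p)//B3LYP-D3(BJ)/def2-SVP in the gas phase.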